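In the step `CC(=O)OC[C@@H]1C(C)(C)[C@@H:1]2[N:6]=[N:4][C@H:2]1[CH:5]=[N:8]2>>CC(=O)OC[C@@H]1C(C)(C)[CH:1]=[N:8][CH:5]=[CH:2]1.[N:4]#[N:6]`, three bridges of two atoms each span the carbons C1 and C2, and each of these two carbons carries one hydrogen. One bridge consists of N6 and N4, joined by a double bond. A second consists of N8 and C5, also joined by a double bond. The third consists of the carbon with two methyl groups, bonded to C1, and the carbon with the acetoxymethyl group, bonded to C2. Neither C1 nor C2 carries a substituent outside the ring frame.

Two bonds break, C2-N4 and N6-C1, and N4 and N6 leave as `N#N`. In what remains, C2-C5 rises to a double bond, C1-N8 rises to a double bond and N8-C5 drops to a single bond. The product `CC(=O)OC[C@H]1C=CN=CC1(C)C` is a six-membered ring with one nitrogen, and it keeps both the methyl pair and the acetoxymethyl group.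

The step drawn here, read from left to right, is a retro-Diels-Alder loss of dinitrogen from the bicyclic adduct of an azine and an alkene.

How high is the saddle point between these two ends? From which minimum is that height counted, and what happens to the number when the same geometries are evaluated at other levels?

Barriers are counted from the reactant at its lowest located minimum; unless something else is named they are given in electronic energy, in the gas phase, at ωB97M-V/def2-TZVP//B3LYP-D3(BJ)/def2-SVP. On this convention, the saddle point stands at a 12.0 kcal/mol barrier in electronic energy above the reactant at its lowest located minimum at ωB97M-V/def2-TZVP//B3LYP-D3(BJ)/def2-SVP in the gas phase.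

The starting point is the next thing to examine. The path traced from the saddle point ends on its reactant side in a minimum, and that minimum can serve as a zero of its own. Counted from there, the same saddle point stands at an 11.7 kcal/mol barrier in electronic energy above the minimum at the reactant end of the path at ωB97M-V/def2-TZVP//B3LYP-D3(BJ)/def2-SVP in the gas phase.

The level of theory is a separate matter, and here the structures stay fixed while the energy is evaluated anew. Across the levels on hand, the barrier in electronic energy above the reactant at its lowest located minimum in the gas phase, always with the saddle point and the minima on both sides as optimised at B3LYP-D3(BJ)/def2-SVP, comes to 9.7 kcal/mol at B3LYP-D3(BJ)/def2-SVP, 13.4 kcal/mol at PBE0-D3(BJ)/def2-SVP, 10.9 kcal/mol at PBE0-D3(BJ)/def2-TZVP, 14.6 kcal/mol at ωB97X-D/def2-SVP and 12.0 kcal/mol at ωB97M-V/def2-TZVP.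

Each of these can also be set against the level at which the geometries were optimised. In electronic energy in the gas phase, the change from B3LYP-D3(BJ)/def2-SVP to PBE0-D3(BJ)/def2-SVP//B3LYP-D3(BJ)/def2-SVP raises the barrier, counted from the reactant at its lowest located minimum, by 3.7 kcal/mol. Next, in electronic energy in the gas phase, the change from B3LYP-D3(BJ)/def2-SVP to PBE0-D3(BJ)/def2-TZVP//B3LYP-D3(BJ)/def2-SVP raises the barrier, counted from the reactant at its lowest located minimum, by 1.2 kcal/mol. Finally, in electronic energy in the gas phase, the change from B3LYP-D3(BJ)/def2-SVP to ωB97X-D/def2-SVP//B3LYP-D3(BJ)/def2-SVP raises the barrier, counted from the reactant at its lowest located minimum, by 4.9 kcal/mol.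

Where does the step lead once dinitrogen has left?

The step shows a reaction energy of -32.7 kcal/mol in electronic energy between the minima at the two ends of the path at B3LYP-D3(BJ)/def2-SVP in the gas phase.

The step has a reaction energy of -35.6 kcal/mol in electronic energy between the minima at the two ends of the path at ωB97M-V/def2-TZVP//B3LYP-D3(BJ)/def2-SVP in the gas phase.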